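`O=[C:3]1[CH:2]=[C:9](c2ccc(Br)cc2)[CH2:5]1`

Reading the drawing: C9 carries a phenyl ring with bromine para to the point of attachment, C5 is a methylene with two hydrogens, C2 has one hydrogen, and C3 holds the carbonyl oxygen. The reaction as drawn is `O=[C:3]1[CH:2]=[C:9](c2ccc(Br)cc2)[CH2:5]1>>O=[C:3]=[CH:2][C:9](c1ccc(Br)cc1)=[CH2:5]`. As drawn, from left to right, this step is an electrocyclic ring opening of a cyclobutenone to a vinylketene.

The left-hand molecule, `O=[C:3]1[CH:2]=[C:9](c2ccc(Br)cc2)[CH2:5]1`, is a cyclobutenone: a four-membered carbon ring holding a ketone and one carbon-carbon double bond. Its ketone carbon C3 is bonded to C2 and to C5, the ring double bond lies between C2 and C9, and C9 closes the ring through its bond to C5. The right-hand molecule, `[CH2:5]=[C:9]([CH:2]=[C:3]=O)c1ccc(Br)cc1`, is a vinylketene, and its four-membered ring is gone. C3, C2, C9 and C5 now form an open chain, in that order, with the oxygen on one end and the methylene C5 on the other. C3-C5 breaks. No new bond joins two atoms that were unbonded on the left. C3-C2 rises to a double bond, which leaves C3 with two double bonds, one to oxygen and one to C2. C9-C5 rises to a double bond. C2-C9 drops to a single bond.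

All energies are electronic energies in the gas phase; the geometries come from B3LYP-D3(BJ)/def2-SVP and stay the same at both levels; by reaction energy is meant the difference between the reactant and the product, each at its lowest located minimum. This step's reaction energy is -0.5 kcal/mol at M06-2X/def2-TZVP and 1.2 kcal/mol at ωB97M-V/def2-TZVP; that is a shift of +1.7 kcal/mol; the two levels give the reaction energy opposite signs. Among the 919 steps counted for this class, the median shift is +2.5 kcal/mol and eight of ten fall between +2.0 kcal/mol and +3.1 kcal/mol; this step is among those counted and lies under that span. For a further step in this class, add 2.5 kcal/mol to its reaction energy at M06-2X/def2-TZVP to estimate the one at ωB97M-V/def2-TZVP, give or take 0.6 kcal/mol (how far the span above reaches from its median); the margin tells how well the one level can stand in for the other in this class, not how accurate either is. This step by the rule: -0.5 kcal/mol plus 2.5 kcal/mol comes to 2.0 kcal/mol, where ωB97M-V/def2-TZVP gives 1.2 kcal/mol; 0.8 kcal/mol apart, outside the margin.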